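How much does it cost to put a new carbon-carbon bond on this aldehyde? Let us write the reaction on the board: `[CH:5](=[O:9])c1cccc(OCc2ccc3c([n+]([O-])on3)c2)c1.N12[C:7]N(N=C1CCC2)c1ccccc1.CO>>C1CCn2[c:7]([n+](nc21)-c1ccccc1)[C@H:5]([O-:9])c1cc(OCc2ccc3c([n+]([O-])on3)c2)ccc1.CO`. The step is an addition of an N-heterocyclic carbene to an aldehyde, with methanol beside the oxygen.

We begin with the substrate, `c1([CH:5]=[O:9])cc(ccc1)OCc1ccc2c(c1)[n+]([O-])on2`. Its aldehyde carbon, C5, carries a hydrogen and a benzene ring and is double-bonded to O9. That ring also holds an ether link, meta to C5, which runs through a methylene group to the fused ring system with the positively charged nitrogen and its negatively charged oxygen. In the phenyltriazolylidene, `c1c(N2[C:7]N3CCCC3=N2)cccc1`, C7 carries no hydrogen and sits between two nitrogens, one of them bearing the phenyl group. The methanol stands on both sides of the arrow as drawn.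

Now we read across the arrow. C5-C7 forms, and O9-C5 falls to a single bond. In the product, O9 carries a negative charge and the ring around C7 carries a positive one. Two questions go on the board. How close are C5 and C7 at the saddle, and how much double-bond character does O9-C5 show there?

For the distance, the computation returns C5-C7 of length 2.06 Å in the transition structure, beside a C5-C7 separation of 1.54 Å at the path's end. GFN2-xTB supplied the Wiberg bond orders. In the optimised structure we read a bond order of 0.38 for C5-C7 in the transition structure and a bond order of 1.57 for O9-C5.

Now we come to the cost. Both energies and geometries were taken from the neural network potential OrbMol v2. The potential approximates ωB97M-V with def2-TZVPD. Each electronic energy holds a correction from a small network trained on like steps at the potential's target DFT level. Barriers are counted from the minimum at the start of the path, as gas-phase free energy (low modes treated after Grimme, 298 K, 1 atm); at the start of the path the molecules lie together as a single complex. The cost of bonding C7 to C5 comes to a barrier of 8.0 kcal/mol. For the balance of the step, the calculation yields a 0.4 kcal/mol reaction energy between the path's two minima, the products lying together as one complex. A single arrangement and conformer of the partners was followed, and a lower one is not ruled out. Not drawn is a hydrogen bond at all three points, from a hydroxyl hydrogen of the methanol to O9. The thermal terms were taken from the potential without the correction.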